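What could the forecaster see? The two drawn structures, the list of bonds that change, the method and the medium. What not? Any number. I keep that split in mind and go through the case myself.

I read the structures. The reactant is `C/[N:4]=[C:9](/C)[CH:5]=[CH2:6]`. It is an open chain of four reacting atoms, N4, C9, C5 and C6, with a methyl group on N4 and another on C9. The product is `C[N:4]1[CH2:6][CH:5]=[C:9]1C`. There N4 and C6 are bonded, so a ring of four atoms has closed. C6-N4 forms. C5-C6 drops to a single bond. C9-C5 rises to a double bond. C9-N4 drops to a single bond. One new bond, three shifted ones. That is the whole bookkeeping.

Now the forecast. The forecaster reasoned that closing a small ring from an open conjugated chain should be costly. It reasoned that the product should lie above the reactant, and that the saddle point would have to stand above both. The forecaster thought the two methyl groups would change little about this. The forecaster assumed that the nitrogen lone pair would give no help. From this a high barrier was expected. The forecaster argued that the transition state should look like the product because the product should be the less stable side. It expected the new carbon-nitrogen bond to be correspondingly short at the saddle point.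

Now the calculation. I begin with geometry. The ring closure at the saddle point shows C6-N4 measuring 2.14 Å at the transition state. For how much bond that is I need a definition: by bond order is meant the Wiberg bond order in the IAO basis, by charge the IAO charge, at B3LYP-D3(BJ)/def2-SVP on the data set's geometries. The calculation gives a C6-N4 bond order of 0.60 at the transition state. On how far that is: C6-N4 stands at 59% of its change in bond order. Around the rest of the ring the calculation gives a C5-C6 bond order of 1.36, a C9-C5 bond order of 1.54 and a C9-N4 bond order of 1.31. The two atoms that meet are C6 with a charge of -0.20 e and N4 with a charge of -0.29 e.

Next I need energies, and a convention for them: what follows is electronic energy at B3LYP-D3/TZVP in the gas phase wherever nothing else is named, with each barrier counted from the reactant as the data set optimised it on its own. The saddle point and the energies, at B3LYP-D3/TZVP, come from the RGD1 data set, which assigned the saddle point to this reaction with a trained classifier and reports no path followed from it at a DFT level; ours, on the data set's geometries, are the bond orders and charges, at B3LYP-D3(BJ)/def2-SVP. For the forward direction the calculation gives a barrier in electronic energy at B3LYP-D3/TZVP in the gas phase (above the reactant as the data set optimised it on its own) that comes to 60.9 kcal/mol. Between the two sides it gives an 18.7 kcal/mol reaction energy in electronic energy at B3LYP-D3/TZVP in the gas phase (between the molecules of the two sides, each as the data set optimised it on its own). For the way back it gives a 42.2 kcal/mol reverse barrier in electronic energy at B3LYP-D3/TZVP in the gas phase (above the product as the data set optimised it on its own).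

Now I go item by item. On the barrier: the blind forecast of 42.0 kcal/mol for the barrier in electronic energy at B3LYP-D3/TZVP in the gas phase (above the reactant as the data set optimised it on its own) lies 18.9 kcal/mol under the calculated value. On the new bond's length: the blind forecast of 2.05 Å for C6-N4 at the transition state is 0.09 Å shorter than the calculated value and counts as a hit. On the place of the saddle point between the two sides: the blind forecast that the transition state would be late does not hold: the transition state is central.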